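What does it cost to close this ring? The reaction as drawn is `CCC/[C:5](C)=[S+:9]/[O-:2].COC[C:6]#[CH:7]>>CCC[C@@:5]1(C)[S:9][O:2][CH:7]=[C:6]1COC`. As drawn, from left to right, this step is a 1,3-dipolar cycloaddition of a sulfine (a thiocarbonyl oxide) to an alkyne. This sulfine has two forms, and this step starts from the one with the larger group on carbon across from the oxygen; its barrier and reaction energy count from that form alone.

Which atoms meet? Partner A is `CCC/[C:5](C)=[S+:9]/[O-:2]`, which bears O2, C5 and S9, and partner B is `[CH:7]#[C:6]COC`, which bears C6 and C7. In partner A, C5 carries a propyl group and a methyl group and is double-bonded to S9, which bears a formal positive charge; O2, on S9, bears a formal negative charge. In partner B, C6 and C7 share a triple bond. C6 carries the methoxymethyl group, and C7 is the terminal carbon with its hydrogen.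

Which bonds have to change? Two bonds form, C5-C6 and O2-C7. C5, C6, C7, O2 and S9 then make up a ring of five atoms. C5-S9 drops to a single bond, and C6-C7, a triple bond in partner B, is a double bond in the product.

How long are the new bonds at the top of the path? There the reacting atoms form a ring of five atoms, with C5-C6 at 2.31 Å and O2-C7 at 2.05 Å at the transition state. For comparison, the product has C5-C6 measuring 1.52 Å at the product end of the path and O2-C7 measuring 1.36 Å.

Lengths are one measure and bond orders another: by bond order is meant the Wiberg bond order in the IAO basis, by charge the IAO charge, at B3LYP-D3(BJ)/def2-SVP. How far has each new bond come? C5-C6 has covered 32% of the way to its product bond order at the transition state, and O2-C7 has covered 31% of the way to its product bond order. At the transition state, C5-C6 and O2-C7 are about equally far along, with a synchronicity of 0.98 at the transition state. The two bonds of the drawn framework appear as C5-S9 with a bond order of 1.31 at the transition state and C6-C7 with a bond order of 2.45.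

Where on the path does this point lie? This is an early transition state, and the path has a single stage.

Does charge pass from one partner to the other at that point? The calculation finds a net charge of 0.00 e on partner A at the transition state and a net charge of 0.00 e on partner B at the transition state.

Now the cost of the ring. Energies are given in electronic energy at ωB97M-V/def2-TZVP//B3LYP-D3(BJ)/def2-SVP in the gas phase and a barrier is counted from the separated molecules, unless something else is named. Reaching this transition state takes a barrier of 24.9 kcal/mol above the separated molecules, in electronic energy at ωB97M-V/def2-TZVP//B3LYP-D3(BJ)/def2-SVP in the gas phase.

Where does the step end? The closed ring stands at a reaction energy that comes to -48.9 kcal/mol between the separate, relaxed molecules of the two sides, in electronic energy at ωB97M-V/def2-TZVP//B3LYP-D3(BJ)/def2-SVP in the gas phase.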